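A: On seeing the methoxy cyclobutane `[CH3:4][O:7][C@H:2]1[CH2:3]C[C@H]1C` and its open-chain product `[CH2-][O+]=C[C@H](C)CC`, the forecaster thought of a ring fragmentation coupled to a hydrogen shift across the ether oxygen.

B: Which bonds are in play, read off the drawing?

A: The ring bond C2-C3 breaks. The methoxy bond C4-H4 breaks, and C3-H4 forms. The atoms C3, C2, O7, C4 and H4 make up a five-membered ring at the transition state. The product is drawn with a positive charge on O7, a double bond from O7 to C2 and a negative charge on C4.

B: How did the forecaster get from there to a barrier?

A: The forecaster weighed two things against each other. It reasoned that opening the four-membered ring should ease the carbon-carbon cleavage. The forecaster held that the methyl group on the neighbouring ring carbon would be a spectator. Against that, the forecaster judged that the charge-separated product should be costly, mistakenly holding that nothing could spread the negative charge on C4, which in this carbonyl ylide is shared with C2 by resonance. It reasoned also that a five-membered array would force a bent path on the migrating hydrogen.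

B: And the look of the transition state?

A: The forecaster argued that the product should lie high above the reactant, so the transition state was expected to look like the product. The forecaster pictured the ring as essentially opened. It expected H4 to sit close to C3, somewhat beyond an ordinary carbon-hydrogen distance yet still bonding.

B: Then to the geometry. What does the saddle point look like?

A: The calculation gives 1.36 Å for C3-H4 and 1.52 Å for C4-H4 and 2.28 Å for C2-C3 at the transition state. For reference, the ring bond starts from a C2-C3 distance of 1.55 Å at the reactant end of the path, and the methoxy bond from a C4-H4 distance of 1.11 Å.

B: Between the two bonds to hydrogen, how do the lengths compare?

A: In the calculated structure C4-H4 at the transition state, 1.52 Å, is longer than C3-H4, 1.36 Å.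

B: Lengths are one gauge. What about the bond orders?

A: A word on terms: by bond order is meant the Wiberg bond order in the IAO basis, by charge the IAO charge, at B3LYP-D3(BJ)/def2-SVP. The calculation finds a bond order of 0.55 for C3-H4 at the transition state, and a bond order of 0.41 for C4-H4. For the ring bond it finds a bond order of 0.32 for C2-C3. The bond from oxygen to the ring carbon shows a bond order of 1.30 for O7-C2.

B: How far along is that, as progress?

A: According to the calculation, on average the three forming and breaking bonds stand at 60% of their change in bond order. On the hydrogen transfer itself, C4-H4 and C3-H4 are about equally far along at the transition state.

B: What moves in the imaginary mode?

A: The saddle point has a single imaginary frequency of 1401i cm-1. Within that mode C3-H4 makes up 52% of the stretching of the three forming and breaking bonds in the imaginary mode, and C4-H4 makes up 47% of the stretching of the three forming and breaking bonds in the imaginary mode.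

B: Does charge build up on the carbon that receives the hydrogen?

A: The calculation puts a charge of -0.27 e on C3 at the reactant end of the path and then a charge of -0.41 e on C3 at the transition state.

B: Are there any stops along the way?

A: By the calculation, the path runs in one stage.

B: Now the energies. What is the convention?

A: Here energies are given in electronic energy at ωB97M-V/def2-TZVP//B3LYP-D3(BJ)/def2-SVP in the gas phase, unless something else is named, and a barrier is counted from the minimum at the reactant end of the path. The calculation gives a barrier of 86.5 kcal/mol in electronic energy above the minimum at the reactant end of the path at ωB97M-V/def2-TZVP//B3LYP-D3(BJ)/def2-SVP in the gas phase.

B: And the product end?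

A: The calculation gives a reaction energy of 55.1 kcal/mol in electronic energy between the minima at the two ends of the path at ωB97M-V/def2-TZVP//B3LYP-D3(BJ)/def2-SVP in the gas phase.

B: Then take the guesses one at a time. What of the height?

A: On the height, the blind forecast of 62.0 kcal/mol for the barrier in electronic energy above the minimum at the reactant end of the path at ωB97M-V/def2-TZVP//B3LYP-D3(BJ)/def2-SVP in the gas phase came out 24.5 kcal/mol too low.

B: And the place of the transition state on the path?

A: On that point, the blind forecast that the transition state would be late holds: this is a late transition state.

B: The new bond to hydrogen?

A: For that distance, the blind forecast of 1.35 Å for C3-H4 at the transition state came out 0.01 Å too short, which counts as a hit.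

B: And the ring bond?

A: For the ring bond, the forecast of 2.25 Å for C2-C3 came out 0.03 Å too short, which counts as a hit.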